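`O=[C:8]=[C:1](F)F.c1cc(C[C:6]#[CH:9])co1`

C1 carries two fluorine atoms and is double-bonded to C8, and C8 carries the oxygen atom. In the other molecule, C9 is the alkyne end and bears a hydrogen atom, while C6 bears a methylene group that leads on to a furan ring. The reaction as drawn is `O=[C:8]=[C:1](F)F.c1cc(C[C:6]#[CH:9])co1>>O=[C:8]1[C:1](F)(F)[C:6](Cc2ccoc2)=[CH:9]1`.

As drawn, from left to right, this step is a [2+2] cycloaddition of a ketene with an alkyne to a cyclobutenone.

Two bonds form, C1-C6 and C8-C9, while C1-C8 drops to a single bond and C6-C9 drops to a double bond. A saddle point stands between the two ends of this path. How high is it? Does one number describe its height, or does the number depend on the kind of energy? And from which starting point is the height counted?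

The bare electronic energy comes first. As for the convention, the level is ωB97M-V/def2-TZVP//B3LYP-D3(BJ)/def2-SVP in the gas phase, the energies are given in electronic energy and a barrier is counted from the separated molecules, unless something else is named. On that footing the calculation finds a 5.5 kcal/mol barrier at ωB97M-V/def2-TZVP//B3LYP-D3(BJ)/def2-SVP in the gas phase, in electronic energy, above the separated molecules.

What happens to that height once the vibrations enter the count? Zero-point energy is the vibrational energy that a molecule retains even at absolute zero. With this term included, the saddle point stands at a 6.2 kcal/mol barrier at ωB97M-V/def2-TZVP//B3LYP-D3(BJ)/def2-SVP in the gas phase, in electronic energy with zero-point energy, above the separated molecules. Enthalpy comes next, and here the path has a 5.7 kcal/mol barrier at ωB97M-V/def2-TZVP//B3LYP-D3(BJ)/def2-SVP in the gas phase, in enthalpy, above the separated molecules.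

How high is the barrier in free energy? The harmonic treatment yields an 18.6 kcal/mol barrier at ωB97M-V/def2-TZVP//B3LYP-D3(BJ)/def2-SVP in the gas phase, in free energy (harmonic, 1 atm), above the separated molecules. Treating the low modes after Grimme yields a 19.3 kcal/mol barrier at ωB97M-V/def2-TZVP//B3LYP-D3(BJ)/def2-SVP in the gas phase, in free energy (low modes after Grimme, 1 atm), above the separated molecules.

Does the standard state matter as well? With the other standard state, the harmonic treatment comes to a 16.7 kcal/mol barrier at ωB97M-V/def2-TZVP//B3LYP-D3(BJ)/def2-SVP in the gas phase, in free energy (harmonic, 1 M), above the separated molecules. The treatment after Grimme comes to a 17.4 kcal/mol barrier at ωB97M-V/def2-TZVP//B3LYP-D3(BJ)/def2-SVP in the gas phase, in free energy (low modes after Grimme, 1 M), above the separated molecules.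

So far every barrier has started from the separated molecules. The two partners also form a complex, and this minimum at the reactant end of the path offers a second zero. What does the count from there give? In electronic energy, the path shows a 9.0 kcal/mol barrier at ωB97M-V/def2-TZVP//B3LYP-D3(BJ)/def2-SVP in the gas phase, in electronic energy, above the complex of the two partners. With the low modes after Grimme, the same zero gives a 10.5 kcal/mol barrier at ωB97M-V/def2-TZVP//B3LYP-D3(BJ)/def2-SVP in the gas phase, in free energy (low modes after Grimme, 1 atm), above the complex of the two partners.

How far apart do the two zeros lie? Counted from the complex of the two partners the barrier in electronic energy at B3LYP-D3(BJ)/def2-SVP in the gas phase is 6.0 kcal/mol higher than counted from the separated molecules. The depth of the complex is no sharp number here: in a double-zeta basis close partners borrow each other's basis functions, and that lowers both the complex and the transition state by a few kcal/mol against the separated molecules.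

Where does the step lead? The calculation finds a reaction energy of -70.4 kcal/mol at ωB97M-V/def2-TZVP//B3LYP-D3(BJ)/def2-SVP in the gas phase, in electronic energy, between the minima at the two ends of the path. The step has a reaction energy of -69.2 kcal/mol at B3LYP-D3(BJ)/def2-SVP in the gas phase, in electronic energy, between the minima at the two ends of the path.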